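`C[OH:8].N[C:5](=[O:7])[N:6]=[O:9]`

Bonds to keep straight for this step: O8-N6, C5-O9 and H8-O7 are new bonds, and O8-H8 breaks. That is three bonds made and one bond lost.

The partners are methanol, `C[OH:8]`, and `N[C:5](=[O:7])[N:6]=[O:9]`, which carries an amino group on C5, the carbonyl oxygen O7 on the same carbon, and the nitroso unit N6, O9 next to it. The product is `C[O:8][N:6]1[O:9][C:5]1(N)[OH:7]`. Reading it off the drawing: the methoxy oxygen O8 ends up on N6, the nitroso oxygen O9 closes onto C5, and H8 moves over to O7. C5, N6 and O9 therefore make a three-membered ring in the product, and C5 now holds an amino group and a hydroxyl group besides. N6-O9 drops to a single bond, and C5-O7 drops to a single bond as well.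

At the saddle point the reacting atoms form a ring of six atoms.

The saddle point and the minima on both sides were optimised at B3LYP-D3(BJ)/def2-SVP; every other level is a single point on those geometries. Convention for these notes: energies are given in electronic energy at B3LYP-D3(BJ)/def2-SVP in the gas phase, unless something else is named, and a barrier is counted from the separated molecules.

Questions for myself. What does leaving this level do to the barrier? How high is the barrier at each of the three levels?

Shifts come before the absolute values, with the same basis set taken before the other one. In the calculation, going from B3LYP-D3(BJ)/def2-SVP to B3LYP/def2-SVP//B3LYP-D3(BJ)/def2-SVP, in electronic energy in the gas phase, raises the barrier, counted from the separated molecules, by 2.9 kcal/mol. For the remaining level, going from B3LYP-D3(BJ)/def2-SVP to M06-2X/def2-TZVP//B3LYP-D3(BJ)/def2-SVP, in electronic energy in the gas phase, raises the barrier, counted from the separated molecules, by 8.6 kcal/mol.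

Now the barriers themselves, for the step as a whole: the barrier in electronic energy above the separated molecules in the gas phase, always with the saddle point and the minima on both sides as optimised at B3LYP-D3(BJ)/def2-SVP, comes to 32.9 kcal/mol at B3LYP-D3(BJ)/def2-SVP, 35.9 kcal/mol at B3LYP/def2-SVP and 41.6 kcal/mol at M06-2X/def2-TZVP.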